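`C[Se@:7](=[O:9])[C:5](C)(C)[CH2:2]c1c(F)c(F)c(F)c(F)c1F`

H2-O9 forms, H2-C2 breaks and C5-Se7 breaks in `C[Se@:7](=[O:9])[C:5](C)(C)[CH2:2]c1c(F)c(F)c(F)c(F)c1F>>C[Se:7][OH:9].C[C:5](C)=[CH:2]c1c(F)c(F)c(F)c(F)c1F`. As drawn, from left to right, this step is a selenoxide syn elimination. The reactant is `C[Se@:7](=[O:9])[C:5](C)(C)[CH2:2]c1c(F)c(F)c(F)c(F)c1F`. Its selenium, Se7, carries a methyl group, O9 on a double bond, and C5, and the drawing marks a configuration at this atom. C5 carries two methyl groups besides Se7 and C2. C2 is a methylene carbon between C5 and the aryl ring, and H2 is one of its two hydrogens. That ring is a benzene ring of six carbons with fluorine on all five free positions. The product side has two molecules. One is `C[Se:7][OH:9]`, with a methyl group on Se7, Se7 singly bonded to O9, and the former H2 on O9. H2-O9 is the new bond, and H2 passes from C2 to O9, which means H2-C2 is gone. C5-Se7 is gone as well, and Se7 leaves the carbon chain with its methyl group and O9. The other product is `C[C:5](C)=[CH:2]c1c(F)c(F)c(F)c(F)c1F`, where C2-C5 rises to a double bond. This double bond has two methyl groups at its C5 end and, at its C2 end, one hydrogen and the fluorinated ring. The selenium-oxygen bond is drawn double on the reactant side and single on the product side, and the product carries no configuration mark at selenium. All energies are electronic energies in the gas phase; each reaction energy is taken between the separate, relaxed molecules of the two sides; only the level of the energy changes: the geometries are those of B3LYP-D3(BJ)/def2-SVP. For this step the calculation gives a reaction energy of -10.3 kcal/mol at B3LYP/def2-SVP and of 1.3 kcal/mol at B3LYP-D3(BJ)/def2-SVP; that is a shift of +11.6 kcal/mol; the two levels give the reaction energy opposite signs. In this class, with 99 steps counted, shifts run from +6.4 kcal/mol to +11.7 kcal/mol in eight cases of ten, with a median of +8.2 kcal/mol; this step is among those counted and lies inside that span. Given a further step of the class, add 8.2 kcal/mol to its reaction energy at B3LYP/def2-SVP to estimate the one at B3LYP-D3(BJ)/def2-SVP, with a margin of 3.5 kcal/mol (how far the span above reaches from its median); the margin tells how well the one level can stand in for the other in this class, not how accurate either is. On this step: -10.3 kcal/mol plus 8.2 kcal/mol gives -2.1 kcal/mol, where B3LYP-D3(BJ)/def2-SVP gives 1.3 kcal/mol; 3.4 kcal/mol apart, inside the margin.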